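Two bonds carry this step, `C[C:4](=[O:1])[N:6](C)[SiH2:7]C1CC1>>C/[C:4]([O:1][SiH2:7]C1CC1)=[N:6]\C`: Si7-N6 breaks and Si7-O1 forms. Alongside them, N6-C4 rises to a double bond and C4-O1 drops to a single bond.

Let us read the left side slowly. C4 holds a methyl group, a double bond to O1 and a single bond to N6. N6 holds its own methyl group and Si7, and Si7 carries two hydrogens and a cyclopropyl group. On the right side, Si7 is bonded to O1, and N6 keeps its methyl group and has a double bond to C4. The cyclopropyl group, a ring of three carbons, stands unchanged on both sides of the arrow, and so do the two methyl groups. So Si7 moves from one end of the three-atom chain N6, C4, O1 to the other end. As drawn, from left to right, this step is a 1,3-shift of a silyl group from nitrogen to oxygen.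

Now the questions for the board. How high is the saddle point between these two minima? When we say "the barrier", which number do we mean, given that one saddle point can carry several correct numbers? How far does that number move if we keep the geometries and change the level? And where does the step end, compared with where it starts?

Let us fix our terms. Barriers are counted from the reactant at its lowest located minimum; unless something else is named they are given in electronic energy, in the gas phase, at ωB97M-V/def2-TZVP//B3LYP-D3(BJ)/def2-SVP. On those terms the step has a barrier of 13.1 kcal/mol in electronic energy above the reactant at its lowest located minimum at ωB97M-V/def2-TZVP//B3LYP-D3(BJ)/def2-SVP in the gas phase.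

Now the same three structures go through the other levels. With the saddle point and the minima on both sides kept as optimised at B3LYP-D3(BJ)/def2-SVP, the barrier in electronic energy above the reactant at its lowest located minimum in the gas phase comes to 15.2 kcal/mol at B3LYP-D3(BJ)/def2-SVP, 14.6 kcal/mol at B3LYP-D3(BJ)/def2-TZVP, 14.1 kcal/mol at M06-2X/6-31G(d), 13.6 kcal/mol at PBE0-D3(BJ)/def2-SVP and 13.1 kcal/mol at ωB97M-V/def2-TZVP. We read that row against its opening entry, one comparison at a time. In electronic energy in the gas phase, the change from B3LYP-D3(BJ)/def2-SVP to B3LYP-D3(BJ)/def2-TZVP//B3LYP-D3(BJ)/def2-SVP moves the barrier, counted from the reactant at its lowest located minimum, by 0.5 kcal/mol, which counts as about the same. The second comparison takes us to another entry of the row: in electronic energy in the gas phase, the change from B3LYP-D3(BJ)/def2-SVP to M06-2X/6-31G(d)//B3LYP-D3(BJ)/def2-SVP lowers the barrier, counted from the reactant at its lowest located minimum, by 1.1 kcal/mol. We keep the same reference for the third: in electronic energy in the gas phase, the change from B3LYP-D3(BJ)/def2-SVP to PBE0-D3(BJ)/def2-SVP//B3LYP-D3(BJ)/def2-SVP lowers the barrier, counted from the reactant at its lowest located minimum, by 1.5 kcal/mol.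

That leaves the question of where the step leads. The step has a reaction energy of 5.7 kcal/mol in electronic energy between the minima at the two ends of the path at B3LYP-D3(BJ)/def2-SVP in the gas phase. The path has a reaction energy of 4.5 kcal/mol in electronic energy between the minima at the two ends of the path at ωB97M-V/def2-TZVP//B3LYP-D3(BJ)/def2-SVP in the gas phase.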